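Begin with me at the reactant end of the path, with the two partners in front of you: `Fc1cc(F)cc(/[CH:3]=[S+:8]/[O-:9])c1.CS[CH:2]=[CH2:1]>>CS[C@@H:2]1[C@H:3](c2cc(F)cc(F)c2)[S:8][O:9][CH2:1]1`. The step drawn here, read from left to right, is a 1,3-dipolar cycloaddition of a sulfine (a thiocarbonyl oxide) to an alkene.

Take the left partner, `Fc1cc(F)cc(/[CH:3]=[S+:8]/[O-:9])c1`. C3 carries one hydrogen and the difluorophenyl ring, and it is double-bonded to S8. S8 is drawn with a plus sign and holds O9, drawn with a minus sign. Now the right partner, `CS[CH:2]=[CH2:1]`. C2 carries the methylthio group and is double-bonded to C1, a methylene end. One convention for what comes: charges are IAO charges and bond orders are Wiberg bond orders in the IAO basis.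

Set these beside the product, `CS[C@@H:2]1[C@H:3](c2cc(F)cc(F)c2)[S:8][O:9][CH2:1]1`. You can read off the ring: C2, C3, S8, O9 and C1, five atoms, closed by two new bonds. Count what each partner gives: three atoms from the left partner, C3, S8 and O9, and two from the right, C2 and C1. C3-C2 forms and O9-C1 forms. C3-S8 drops to a single bond, and C2-C1 drops to a single bond too. C2 keeps the methylthio group, C3 keeps the difluorophenyl ring, and both are drawn as stereocentres in the product.

The transition state on this path is the endo one, and its reacting atoms form a ring of five. Now we walk the path. The path runs in one stage. Your energies need a footing: unless something else is named, an energy here is an electronic energy at B3LYP-D3(BJ)/def2-SVP in the gas phase, and a barrier is counted from the complex of the two partners.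

Keep your eye on the pairs C3 and C2, O9 and C1: 2% into the stretch of the path in which the bonds change, the electronic energy at B3LYP-D3(BJ)/def2-SVP in the gas phase stands at 5.1 kcal/mol above the complex of the two partners; C3-C2 is 2.80 Å long (bond order 0.04), O9-C1 is 2.52 Å long (0.07).

Where does the transition state lie? The transition state comes at 48% of the stretch of the path in which the bonds change. And how far have the bond changes come there? Judged by how far the bond changes have come at the transition state, 38% on average (under 40% early, over 60% late), the transition state is early; the per cent of the stretch says where it lies on the way, which is another measure. How high is the barrier you have to cross? The path gives a 15.5 kcal/mol barrier in electronic energy above the complex of the two partners at B3LYP-D3(BJ)/def2-SVP in the gas phase. Beside it stands a 24.3 kcal/mol barrier in electronic energy above the complex of the two partners at ωB97M-V/def2-TZVP//B3LYP-D3(BJ)/def2-SVP in the gas phase.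

Now read C3-C2 and O9-C1 at the transition state itself: 48% into the stretch of the path in which the bonds change, the electronic energy at B3LYP-D3(BJ)/def2-SVP in the gas phase stands at 15.5 kcal/mol above the complex of the two partners; C3-C2 is 2.37 Å long (bond order 0.31), O9-C1 is 1.96 Å long (0.44). The point at 48% of that stretch is not the path's end: its energy stands 45.3 kcal/mol above the minimum at the product end of the path. The step carries a reaction energy of -29.8 kcal/mol in electronic energy between the minima at the two ends of the path at B3LYP-D3(BJ)/def2-SVP in the gas phase.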